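In `COC[C:7]#[CH:8].C[BH:3]C>>COC/[CH:7]=[CH:8]/[B:3](C)C`, you have two bonds to form, C8-B3 and C7-H3, and one to break, B3-H3. As drawn, from left to right, this step is a hydroboration of an alkyne by a free monomeric borane, boron and hydrogen adding to one side over four centres. What are you looking at on the left? You have two separate molecules. One is the terminal alkyne `[CH:8]#[C:7]COC`, a methyl ether whose triple bond runs between C7 and C8, with the methoxymethyl group on C7 and one hydrogen on C8. The other is dimethylborane `C[BH:3]C`, where B3 carries two methyl groups and H3. And on the right? You have one molecule, the alkenylborane `COC/[CH:7]=[CH:8]/[B:3](C)C`. Where do the atoms of the borane end up? B3 stands on C8, the end carbon, and the former H3 stands on C7, the carbon with the methoxymethyl group. C8-C7, a triple bond on the left, is drawn as a double bond on the right. How is that double bond drawn? You find B3 and H3 on one side of it, and the methoxymethyl group across from B3. The geometries, the harmonic frequencies and the energies all come from one level, B3LYP-D3(BJ)/def2-SVP in the gas phase; for both reaction energies the reactant side's energy is taken off the product side's: a difference between the separate, relaxed molecules of the two sides; throughout this class two molecules become one; 298.15 K, every species an ideal gas at 1 atm. This step's reaction energy: -55.9 kcal/mol in electronic energy, -40.2 kcal/mol in free energy; the correction is +15.7 kcal/mol. Two molecules end as one, so free motion has turned into vibration: the entropy term alone comes to +11.8 kcal/mol; zero-point energy and thermal enthalpy make up the other +3.9 kcal/mol of the correction. Over all 22,021 computed steps in which two molecules become one, whatever their class, none larger than 28 non-hydrogen atoms, around a median of +18.1 kcal/mol, four in five of the corrections lie from +16.1 kcal/mol to +19.7 kcal/mol; a step of an unknown class can go by this: add 18.1 kcal/mol to its electronic reaction energy, give or take 2.0 kcal/mol. The margin is too narrow for some kinds of joining, though, whose correction is only about 15 kcal/mol. For the 104 steps counted in this class alone the correction has a median of +15.4 kcal/mol and spans +13.8 kcal/mol to +16.6 kcal/mol in four cases of five; this step lies inside that range. On a further step of the class the estimate of the reaction energy in free energy is its electronic reaction energy plus 15.4 kcal/mol, give or take 1.6 kcal/mol, as far as that range reaches from the median; neither margin says how accurate a reaction energy is at this level: each measures the spread of the correction. Here the rule by the count of molecules yields -37.8 kcal/mol and the calculation -40.2 kcal/mol: a gap of 2.4 kcal/mol, outside that rule's margin of 2.0 kcal/mol. The class's rule yields -55.9 kcal/mol plus 15.4 kcal/mol, that is -40.5 kcal/mol, and leaves 0.3 kcal/mol to the computed -40.2 kcal/mol: inside the class's margin of 1.6 kcal/mol; of the two the class's rule lands nearer.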